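`CC(=O)/[CH:9]=[CH:6]/[CH2:7][O:4][C:5](N(C)C)=[CH2:1]`

On seeing the structures, the forecaster thought that the dimethylamino group on C5 would make C1 strongly electron rich. As drawn, from left to right, this step is a Claisen-type [3,3]-sigmatropic rearrangement of an allyl vinyl or allyl aryl ether, sulfide or amine. The reactant is `[CH2:1]=[C:5]([O:4][CH2:7]/[CH:6]=[CH:9]/C(C)=O)N(C)C`. Its open chain carries the dimethylamino group on C5, and C5 is double-bonded to the methylene carbon C1 and single-bonded to O4. O4 is joined to C7, C7 is joined to C6, and C6 is double-bonded to C9, which bears an acetyl group. The product is `[CH2:7]=[CH:6][C@@H:9]([CH2:1][C:5](=[O:4])N(C)C)C(C)=O`, again an open chain. C1-C9 is a new bond and O4-C7 is lost. C5-O4 rises to a double bond, which completes the dimethylamide group, and C7-C6 rises to a double bond, which gives a vinyl group on C9. C1-C5 drops to a single bond, and C6-C9 drops to a single bond. The dimethylamino group stays on C5 and the acetyl group stays on C9. At the transition state the reacting atoms C1, C5, O4, C7, C6 and C9 form a ring of six atoms, in a chair, with the acetyl carbonyl group s-trans to the C6-C9 double bond.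

The forecaster reasoned that the amino group should also stabilise growing positive character at C5 as the oxygen-carbon bond loosened. The forecaster mistook C9 for the position that the acetyl group makes electrophilic, which in this enone is the β carbon C6, and it argued from that premise that attack by C1 at C9 should add a Michael-like push to bond formation. On that reasoning, both effects should bring the barrier well below that of a plain allyl vinyl ether. The forecaster inferred one figure for the barrier from these two effects. For the transition state, the forecaster pictured a somewhat dissociative ring. It reasoned that the amino group would favour the loosening of O4-C7, and it expected that bond to be stretched well beyond its starting length. The forecaster expected C1-C9 to be still far from a full single bond, and it thought, on the same premise about C9, that donor-acceptor attraction would shorten that distance. The forecaster judged that breaking and making would have progressed to a comparable fractional extent, and it concluded that the transition state would be central between reactant and product.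

What follows is electronic energy at ωB97M-V/def2-TZVP on geometries from B3LYP-D3(BJ)/def2-SVP in the gas phase wherever nothing else is named, with each barrier counted from the minimum at the reactant end of the path. In the calculation, the barrier in electronic energy above the minimum at the reactant end of the path in the gas phase, always with the saddle point and the minima on both sides as optimised at B3LYP-D3(BJ)/def2-SVP, comes to 17.8 kcal/mol at B3LYP-D3(BJ)/def2-SVP, 17.2 kcal/mol at B3LYP-D3(BJ)/6-31G(d), 17.7 kcal/mol at B3LYP-D3(BJ)/def2-TZVP, 24.0 kcal/mol at ωB97X-D/def2-TZVP and 24.0 kcal/mol at ωB97M-V/def2-TZVP. On the height of this barrier, the blind forecast of 21.0 kcal/mol for the barrier in electronic energy above the minimum at the reactant end of the path at ωB97M-V/def2-TZVP//B3LYP-D3(BJ)/def2-SVP in the gas phase was 3.0 kcal/mol too low. Over the whole step the calculation has a -30.9 kcal/mol reaction energy in electronic energy between the minima at the two ends of the path at ωB97M-V/def2-TZVP//B3LYP-D3(BJ)/def2-SVP in the gas phase. The path runs in one stage.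

The geometry of the saddle point comes next. For the forming bond, the optimised structures give C1-C9 measuring 1.54 Å at the product end of the path and C1-C9 measuring 2.40 Å at the transition state. The forecast of 2.28 Å for C1-C9 was 0.12 Å too short, which counts as a hit. For the breaking bond, the same structures give O4-C7 measuring 1.43 Å at the reactant end of the path and O4-C7 measuring 1.87 Å at the transition state. The forecast of 2.00 Å for O4-C7 was 0.13 Å too long, which counts as a hit.

How far have the bonds of the ring come at this point? Charges are IAO charges and bond orders are Wiberg bond orders in the IAO basis, at B3LYP-D3(BJ)/def2-SVP. The oxygen of the breaking bond has -0.37 e on O4 at the reactant end of the path and -0.44 e on O4 at the transition state. Its carbon partner has -0.04 e on C7 at the reactant end of the path and -0.11 e on C7 at the transition state. At the saddle point, the two bonds that form and break carry a bond order of 0.28 for C1-C9 and a bond order of 0.48 for O4-C7. Two further ring bonds come to a bond order of 1.28 for C5-O4 and a bond order of 1.35 for C7-C6. The remaining two carry a bond order of 1.41 for C1-C5 and a bond order of 1.51 for C6-C9. C1-C9 has covered 28% of the way to its product bond order, and O4-C7 has covered 49% of the way to its product bond order. The two forming and breaking bonds have made 38% of their change in bond order on average. At the transition state, C1-C9 is less advanced than O4-C7. By bond order, breaking is further ahead of making than in the forecaster's guess of comparable progress. The blind forecast that the transition state would be central does not hold: the transition state is early.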